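`C1=N[CH2:3][CH2:2][O:9]1`

Which bonds have to be made and broken, C3-H2, C2-H2 and C2-C3, in `C1=N[CH2:3][CH2:2][O:9]1>>C(=N/[CH3:3])/[O+:9]=[CH-:2]`? A carbon-hydrogen bond forms, a carbon-carbon bond breaks, a carbon-hydrogen bond breaks and a carbon-oxygen single bond becomes a double bond: this pattern the step shares with the other members of its class, steps that start from one molecule, all from two public data sets, all recomputed at one level. The sorting looks at the changing bonds and at which of them share an atom, at nothing beyond in the molecule; the members hold up to 10 non-hydrogen atoms.

Look at the reactant with me. What do you have? A five-membered ring of three carbons, one nitrogen and one oxygen. One ring carbon carries no label: it bears a single hydrogen, a double bond to the nitrogen and a single bond to O9. On the other side of the nitrogen you find C3, a methylene carbon. C3 is joined to C2, another methylene carbon, and C2 closes the ring to O9. One of the two hydrogens on C2 is H2.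

What becomes of H2? C2-H2 breaks, and the new bond C3-H2 forms. Which bond opens the ring? C2-C3 breaks. C2-O9 rises to a double bond.

And what is new in the product? It is an open chain. C3 is now a methyl group on the nitrogen, with three hydrogens. C2 bears one hydrogen and a formal negative charge, and O9 bears a formal positive charge.

Where do the reacting atoms stand at the saddle point? Three of the four named atoms, C2, C3 and H2, form a ring there, and O9 lies outside it.

B3LYP-D3(BJ)/def2-SVP for energies, geometries and harmonic frequencies alike, an ideal gas at 298.15 K and 1 atm; in this class one molecule passes through the saddle point, and barriers count from the minimum at the reactant end of the path. To reach a free energy of activation the electronic barrier is corrected for zero-point energy, for thermal enthalpy and, through minus the temperature times its change, for entropy. This step has an electronic barrier of 85.8 kcal/mol; in free energy it stands at 81.2 kcal/mol: a correction of -4.6 kcal/mol. The class is counted over 199 steps: their median correction is -4.2 kcal/mol, and four in five of them fall between -6.1 kcal/mol and -3.2 kcal/mol; the step told here lies inside that range. The rule to carry over: electronic barrier less 4.2 kcal/mol gives the barrier in free energy, within 1.9 kcal/mol for at least four in five counted steps. Checked on this step itself: 81.6 kcal/mol from the rule, 81.2 kcal/mol from the calculation, a distance of 0.4 kcal/mol, inside the margin.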